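The question is how high the barrier of the step `CC(C)N(C)c1n(c2c(c(N[C@H]3[C@H]4[CH2:1][C@H:7]([O:2][C:9](C)=[O:4])[C@@H](C3)C4)ncn2)n1)C>>[OH:4][C:9](C)=[O:2].N(c1c2nc(N(C)C(C)C)n(c2ncn1)C)[C@@H]1C[C@H]2C[C@@H]1[CH:1]=[CH:7]2` lies and how long O2-C7 and C1-H1 are at the saddle point.

On seeing the structures, the forecaster thought that O4 would reach over and take H1 from C1 in one concerted act with the loss of the bond between O2 and C7. As drawn, the step is a loss of acetic acid from an acetate. O2 and O4 are the two oxygens of the acetate on C7, and H1 stands on the neighbouring C1. In the products O4 bears the former H1 in acetic acid, where C9-O2 has gone from single to double and C9-O4 from double to single, and C1 and C7 share a double bond in the bicycle.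

The forecaster reasoned that cleavage of O2-C7 would run ahead of the hydrogen transfer. This should leave C7 with appreciable positive charge and the acetate with negative charge. A secondary centre should support this charge, and the bicyclic framework might help a little through its neighbouring ring bonds. The forecaster thought the rigid skeleton would hold H1 nearly eclipsed with the oxygen on C7, which would suit the transfer at little cost. The forecaster argued that the forming double bond would cost the bicycle energy, and it thought that the ring would resist planarisation at C1 and C7. The amino-heteroaryl substituent was thought to be electron-withdrawing and to disfavour the charge slightly. The forecaster concluded that these costs would offset the benefit of the skeleton and leave the barrier slightly raised. At the saddle point the carbon-oxygen bond should be greatly stretched. The carbon-hydrogen bond at C1 should be moderately stretched, with H1 expected near the middle of its transfer to O4.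

OrbMol v2 (a neural network potential) supplied both energies and geometries. The potential was trained to match ωB97M-V/def2-TZVPD. A small network trained on like steps at the potential's target DFT level corrected the electronic energies. Barriers count from the minimum on the reactant side, as gas-phase electronic energy.

For the step as drawn, the calculation finds a barrier of 42.2 kcal/mol. The blind guess of 48.0 kcal/mol for the barrier lies 5.8 kcal/mol over the calculated value. The step carries an 11.8 kcal/mol reaction energy, between the minima at either end, where the products lie together as one complex. The path was followed from a single starting conformer.

Now the bonds themselves. Bond orders are Wiberg values, from GFN2-xTB. Around H1 stand O4-H1 with a bond order of 0.37 at the saddle and C1-H1 with a bond order of 0.44. Within the acetate unit the computed structure has C9-O4 with a bond order of 1.40 and C9-O2 with a bond order of 1.51. At C7 there are O2-C7 with a bond order of 0.28 and C7-C1 with a bond order of 1.38.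

The distances come next. At O4 the computed geometries give an O4-H1 separation of 1.29 Å in the transition structure and an O4-H1 distance of 0.98 Å at the end of the path. At C7 the optimised structures have O2-C7 measuring 1.45 Å at the start of the path and an O2-C7 distance of 2.04 Å in the transition state. The forecast of 2.10 Å for O2-C7 is 0.06 Å longer than the calculated value. At C1 the same structures have C1-H1 of length 1.09 Å at the start of the path and a C1-H1 distance of 1.33 Å in the transition structure. The forecast of 1.30 Å for C1-H1 is 0.03 Å shorter than the calculated value. Electronic energies include no zero-point energy, while a hydrogen moves in this step.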